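In `C[CH2:4][OH:5]` the carbon C4 carries a methyl group and H4, and the oxygen O5 carries H5; in `C/[N:3]=[CH:7]/C1CCC1` a methyl group stands on N3 and a cyclobutyl ring on C7. The step as drawn is `C[CH2:4][OH:5].C/[N:3]=[CH:7]/C1CCC1>>C[CH:4]=[O:5].C[NH:3][CH2:7]C1CCC1`. As drawn, from left to right, this step is an uncatalysed transfer of two hydrogens from an alcohol to an imine. H4 passes from C4 to C7 and H5 passes from O5 to N3. Thus H4-C7 and H5-N3 form, H4-C4 and O5-H5 break, C4-O5 rises to a double bond and C7-N3 drops to a single bond.

The forecaster pictured H4 travelling as a hydride-like unit and H5 as a proton in one transition state. The forecaster reasoned that the step should be demanding because no Lewis acid or metal would polarise the imine. It thought the neutral oxygen a weak donor. It expected the developing partial charges to be poorly stabilised. It judged that the methyl group on N3 and the cyclobutyl ring on C7 would leave that picture unchanged. For the overall balance, the forecaster reasoned that the cost of oxidising the alcohol would be set against the gain of saturating the carbon-nitrogen double bond. It expected that saturation to pay somewhat more than the same process costs at the carbon-oxygen double bond, and it concluded that the net change should be downhill.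

The setting, unless another is named: electronic energy, ωB97M-V/def2-TZVP//B3LYP-D3(BJ)/def2-SVP, the gas phase, with a barrier measured from the separated molecules. The calculation gives a barrier that comes to 28.2 kcal/mol in electronic energy above the separated molecules at ωB97M-V/def2-TZVP//B3LYP-D3(BJ)/def2-SVP in the gas phase. The blind forecast of 38.0 kcal/mol for the barrier in electronic energy above the separated molecules at ωB97M-V/def2-TZVP//B3LYP-D3(BJ)/def2-SVP in the gas phase came out 9.8 kcal/mol too high.

Zero-point energy comes next, with a barrier that comes to 26.4 kcal/mol in electronic energy with zero-point energy above the separated molecules at ωB97M-V/def2-TZVP//B3LYP-D3(BJ)/def2-SVP in the gas phase. Enthalpy brings a barrier that comes to 25.7 kcal/mol in enthalpy above the separated molecules at ωB97M-V/def2-TZVP//B3LYP-D3(BJ)/def2-SVP in the gas phase. The harmonic free energy shows a barrier that comes to 38.5 kcal/mol in free energy (harmonic, 1 atm) above the separated molecules at ωB97M-V/def2-TZVP//B3LYP-D3(BJ)/def2-SVP in the gas phase. Grimme's treatment of the low modes yields a barrier that comes to 39.0 kcal/mol in free energy (low modes after Grimme, 1 atm) above the separated molecules at ωB97M-V/def2-TZVP//B3LYP-D3(BJ)/def2-SVP in the gas phase. A standard state is the reference pressure or concentration at which each species enters a free energy, and for a dissolved species that reference is a fixed molar concentration. The molar reference leads to a barrier that comes to 36.6 kcal/mol in free energy (harmonic, 1 M) above the separated molecules at ωB97M-V/def2-TZVP//B3LYP-D3(BJ)/def2-SVP in the gas phase. With the low modes after Grimme it leads to a barrier that comes to 37.1 kcal/mol in free energy (low modes after Grimme, 1 M) above the separated molecules at ωB97M-V/def2-TZVP//B3LYP-D3(BJ)/def2-SVP in the gas phase.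

The choice of functional and basis set is the remaining question. Level after level on the same structures (the saddle point and the minima on both sides, from B3LYP-D3(BJ)/def2-SVP), the barrier in electronic energy above the separated molecules in the gas phase reads 18.5 kcal/mol at B3LYP-D3(BJ)/def2-SVP, 28.0 kcal/mol at M06-2X/6-311+G(d,p), 20.9 kcal/mol at PBE0-D3(BJ)/def2-TZVP, 25.6 kcal/mol at ωB97X-D/6-311+G(d,p) and 28.2 kcal/mol at ωB97M-V/def2-TZVP. Set against the geometry's own level, from B3LYP-D3(BJ)/def2-SVP to M06-2X/6-311+G(d,p)//B3LYP-D3(BJ)/def2-SVP the barrier, counted from the separated molecules, rises by 9.5 kcal/mol; both barriers are in electronic energy in the gas phase. Likewise, from B3LYP-D3(BJ)/def2-SVP to PBE0-D3(BJ)/def2-TZVP//B3LYP-D3(BJ)/def2-SVP the barrier, counted from the separated molecules, rises by 2.4 kcal/mol; both barriers are in electronic energy in the gas phase. Finally, from B3LYP-D3(BJ)/def2-SVP to ωB97X-D/6-311+G(d,p)//B3LYP-D3(BJ)/def2-SVP the barrier, counted from the separated molecules, rises by 7.1 kcal/mol; both barriers are in electronic energy in the gas phase.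

The step closes with a reaction energy that comes to 0.5 kcal/mol in electronic energy between the minima at the two ends of the path at ωB97M-V/def2-TZVP//B3LYP-D3(BJ)/def2-SVP in the gas phase. The same path shows a reaction energy that comes to 2.0 kcal/mol in electronic energy between the minima at the two ends of the path at B3LYP-D3(BJ)/def2-SVP in the gas phase. The two sides show a reaction energy that comes to -4.6 kcal/mol in electronic energy between the separate, relaxed molecules of the two sides at ωB97M-V/def2-TZVP//B3LYP-D3(BJ)/def2-SVP in the gas phase. The blind forecast of -4.0 kcal/mol for the reaction energy in electronic energy between the separate, relaxed molecules of the two sides at ωB97M-V/def2-TZVP//B3LYP-D3(BJ)/def2-SVP in the gas phase came out 0.6 kcal/mol too high, which counts as a hit.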